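`Fc1cc(F)cc(-[c:1]2[n:2][n:3][n:4](-c3ccccc3)[n:6]2)c1`

The ring carbon C1 of `Fc1cc(F)cc(-[c:1]2[n:2][n:3][n:4](-c3ccccc3)[n:6]2)c1` carries a phenyl ring with fluorine on both meta positions, and the ring nitrogen N4 carries an unsubstituted phenyl group. The five-membered ring is closed by N2, N3 and N6. C1 is bonded to N2 and N6, and N4 is bonded to N3 and N6, so N6 stands between the two substituted ring atoms, while N2 and N3 form the adjacent pair that bears no substituent. Two ring bonds break in this step, C1-N2 and N4-N3. The pair N2 and N3 leaves as `[N:2]#[N:3]`, and the remaining atoms form the open chain `Fc1cc(F)cc([C:1]#[N+:6][N-:4]c2ccccc2)c1`, in which C1, N6 and N4 stay linked in that sequence. The product side draws both C1-N6 and N3-N2 as triple bonds. The drawn structures fix only this connectivity; they leave open how the two ruptures are timed and what they cost.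

A forecaster working from the structures alone would begin with the ring itself. The forecaster reasoned that the climb would be set by the loss of the ring's stabilisation. It expected the incipient triple bond of the departing dinitrogen to repay that loss only in part, and it guessed a figure for the barrier on those terms. The forecaster argued that N4-N3 would be the weaker link, a nitrogen-nitrogen bond burdened by lone-pair repulsion. It expected C1-N2 to be stronger and to change later. The forecaster judged the fragmentation to be close to thermoneutral, and it concluded that the transition state should be central. The forecaster assumed one transition state and no intermediate, and it expected the path to run in one stage.

Two conventions apply from here on. Unless something else is named, an energy here is an electronic energy at B3LYP-D3(BJ)/def2-SVP in the gas phase, and a barrier is counted from the minimum at the reactant end of the path. Likewise, the charges are IAO charges and the bond orders are of Wiberg's kind, in the IAO basis.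

What there is to look at along the path is the pair of ring bonds that break, C1-N2 and N4-N3. At 51% of the stretch of the path in which the bonds change the electronic energy at B3LYP-D3(BJ)/def2-SVP in the gas phase is 36.7 kcal/mol above the minimum at the reactant end of the path, with C1-N2 at 1.60 Å (bond order 0.79), N4-N3 at 2.18 Å (0.38). The saddle point that follows defines a barrier in electronic energy above the minimum at the reactant end of the path at B3LYP-D3(BJ)/def2-SVP in the gas phase that comes to 39.2 kcal/mol. Beside it stands a barrier in electronic energy above the minimum at the reactant end of the path at ωB97M-V/def2-TZVP//B3LYP-D3(BJ)/def2-SVP in the gas phase that comes to 48.2 kcal/mol. On the height of the climb: the blind forecast of 37.0 kcal/mol for the barrier in electronic energy above the minimum at the reactant end of the path at B3LYP-D3(BJ)/def2-SVP in the gas phase lies 2.2 kcal/mol under the calculated value.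

Where on the path does the saddle point stand? The transition state comes at 61% of the stretch of the path in which the bonds change. Regarding its position, the blind forecast that the transition state would be central does not hold: judged by how far the bond changes have come, the transition state is late.

Beyond the saddle point, the same two bonds are the ones to read again. At 74% of the stretch of the path in which the bonds change the electronic energy at B3LYP-D3(BJ)/def2-SVP in the gas phase is 36.3 kcal/mol above the minimum at the reactant end of the path, with C1-N2 at 2.05 Å (bond order 0.25), N4-N3 at 2.34 Å (0.16).

Do the two bonds change together or one after the other? N4-N3 is half changed at 28% of the stretch of the path in which the bonds change, and C1-N2 is half changed at 56% of that stretch. The blind forecast that N4-N3 would change before C1-N2 along the path holds: along the path C1-N2 lags behind N4-N3. As for the shape of the path, the forecast that the path would run in one stage holds: along the path the bonds change in one stage.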